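`CC(=O)O/[CH:8]=[CH:4]\[CH:1]=[CH2:7].N#C/[CH:5]=[CH:6]/Cl>>CC(=O)O[C@H:8]1[CH:4]=[CH:1][CH2:7][C@H:5](C#N)[C@H:6]1Cl`

`CO/[CH:8]=[CH:4]\[CH:1]=[CH2:7].N#C/[CH:5]=[CH:6]/Cl>>CO[C@H:8]1[CH:4]=[CH:1][CH2:7][C@H:5](C#N)[C@H:6]1Cl`

The two reactions drawn here belong to one class: read from left to right, each is a Diels-Alder reaction.

The single change between the two structures is the group on C8: an acetoxy group in the acetoxy member, a methoxy group in the methoxy member. In each member this group is bound through an oxygen atom directly to C8. In both members, one reactant is a diene with the carbon chain C8, C4, C1, C7, in which C4-C8 and C7-C1 are drawn as double bonds and C7 is a methylene end. The other reactant, common to both members, is a dienophile with the double bond C5-C6, carrying a cyano group on C5 and a chlorine atom on C6. No bond breaks in either reaction. Two bonds form: C7-C5 and C8-C6. C4-C8, C7-C1 and C5-C6 each drop to a single bond, and C1-C4 rises to a double bond. The varied group therefore stands on a reacting atom: C8 gains a bond to C6. Each product is a cyclohexene, its six-membered ring running through C8, C4, C1, C7, C5 and C6, with the ring double bond between C4 and C1. The cyano group stays on C5, the chlorine atom on C6, and the varied group on C8.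

Gaps of 1.0 kcal/mol or less are left uncalled; the kind of energy and the level stay the same throughout: electronic energy, at B3LYP-D3(BJ)/def2-SVP; the zero of both barriers is the separated molecules; one set of geometries, from the gas phase, serves both media.

The acetoxy member's barrier stands at 17.8 kcal/mol and the methoxy member's at 18.4 kcal/mol in the gas phase: the two lie 0.6 kcal/mol apart, too close to call.

For the acetoxy member the barrier in a conductor-like polarizable continuum model of acetonitrile is 18.3 kcal/mol, for the methoxy member it is 19.5 kcal/mol; between the two lies a gap of 1.2 kcal/mol, the acetoxy member being the lower.

With the change of medium the acetoxy member's barrier moves by +0.5 kcal/mol and the methoxy member's by +1.1 kcal/mol; taken as the methoxy member's barrier less the acetoxy member's, the gap is +0.6 kcal/mol in the gas phase and +1.2 kcal/mol in the conductor-like model of acetonitrile, a move of 0.6 kcal/mol.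

Taking the counted pairs of the class together, 3,459 pairs of 3,704 reactions, a single barrier moves by a median of 0.8 kcal/mol, the gap of a pair by a median of 0.4 kcal/mol, signs left aside; eight of ten gaps keep within 1.0 kcal/mol; the order that is called in the gas phase, in 2,014 pairs, stands in the conductor-like model of acetonitrile in 1,714, is turned round in 3 and is too close to call in 297; this pair is one of those counted.

With a further pair of the class in view, take the gap in the gas phase as the estimate of the gap in the conductor-like model of acetonitrile, usually to within 1.0 kcal/mol; a barrier by itself moves by 0.8 kcal/mol in the median, at least twice as far as a gap (0.4 kcal/mol); these numbers are on the change of medium alone, not on how true the continuum model is.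

This pair's own move of the gap, 0.6 kcal/mol, lies within the 1.0 kcal/mol of eight in ten; in the gas phase the two are too close to call; in the conductor-like model of acetonitrile the acetoxy member has the lower barrier.

How often such an estimate holds was counted on some computed cases of the class; for further cases it may hold less often.

The members are compared by their endo transition states, and the exo ones are left out.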